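`CC(C)(C)[C:8]([N:4](C)[SiH3:9])=[O:3]`

Let us write down what has to change at silicon: Si9-O3 has to form and Si9-N4 has to break. Here is the whole reaction on the board, labels included: `CC(C)(C)[C:8]([N:4](C)[SiH3:9])=[O:3]>>CC(C)(C)/[C:8](=[N:4]\C)[O:3][SiH3:9]`. As drawn, from left to right, this step is a 1,3-shift of a silyl group from nitrogen to oxygen.

Let us read the left side slowly. N4 carries three groups: a methyl group, the silyl group with Si9 at its centre, and the carbonyl carbon C8. C8 carries N4, the doubly bonded O3 and a tert-butyl group. Now the right side. Si9 is bonded to O3, and N4 is bonded to its methyl group and to C8. In the same step, N4-C8 rises to a double bond, and C8-O3 drops to a single bond. The tert-butyl group and the methyl group on N4 are drawn alike on both sides, so we can leave them aside. O3 and N4 are both bonded to C8, so Si9 travels between two atoms that share one neighbour. Si9 is the atom that changes partners, so it gets our attention on the walk along the path.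

Our terms for that walk are these: energies are given in electronic energy at B3LYP-D3(BJ)/def2-SVP in the gas phase, unless something else is named, and a barrier is counted from the minimum at the reactant end of the path. For the bonds, the bond orders are of Wiberg's kind, in the IAO basis.

Now we look at Si9 and its contacts to O3 and N4. 26% into the stretch of the path in which the bonds change, the electronic energy at B3LYP-D3(BJ)/def2-SVP in the gas phase stands at 5.9 kcal/mol above the minimum at the reactant end of the path; Si9-O3 is 2.08 Å long (bond order 0.27), Si9-N4 is 1.89 Å long (0.66).

Where does the transition state lie? The transition state lies at 48% of the stretch of the path in which the bonds change. And how far have the two bonds at Si9 changed there? The two forming and breaking bonds have made 53% of their change in bond order at the transition state, on average: by that measure (under 40% early, over 60% late) it is central; where it lies on the way, in per cent of the stretch, is another measure.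

Let us stay with the saddle point a moment. How high is the climb to it? The calculation gives a barrier in electronic energy above the minimum at the reactant end of the path at B3LYP-D3(BJ)/def2-SVP in the gas phase that comes to 11.0 kcal/mol. Beside it stands a barrier in electronic energy above the minimum at the reactant end of the path at ωB97M-V/def2-TZVP//B3LYP-D3(BJ)/def2-SVP in the gas phase that comes to 8.9 kcal/mol. The path has a single stage.

Then we return to Si9 and to the same two contacts, O3 and N4. 99% into the stretch of the path in which the bonds change, the electronic energy at B3LYP-D3(BJ)/def2-SVP in the gas phase stands at 6.1 kcal/mol above the minimum at the reactant end of the path; Si9-O3 is 1.74 Å long (bond order 0.69), Si9-N4 is 2.50 Å long (0.15). The whole step comes with a reaction energy of 5.6 kcal/mol in electronic energy between the minima at the two ends of the path at B3LYP-D3(BJ)/def2-SVP in the gas phase.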